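`C/[C:7](C1CCCC1)=[S+:8]\[O-:6].CC(=O)[C:9]#[CH:5]`

Five atoms, C7, S8, O6, C5 and C9, make up the ring in which the bonds change at the transition state of `C/[C:7](C1CCCC1)=[S+:8]\[O-:6].CC(=O)[C:9]#[CH:5]>>CC(=O)[C:9]1=[CH:5][O:6][S:8][C@:7]1(C)C1CCCC1`. One partner, `C/[C:7](=[S+:8]\[O-:6])C1CCCC1`, carries a methyl group and a cyclopentyl ring on C7. C7 is double-bonded to S8, and S8 bears O6. As drawn, S8 has a formal positive charge and O6 a formal negative one, and the molecule as a whole is neutral. The other partner, the alkyne `[CH:5]#[C:9]C(C)=O`, has a triple bond between C5 and C9. C5 is the terminal carbon and carries the hydrogen, while C9 carries the acetyl group.

The product `CC(=O)[C:9]1=[CH:5][O:6][S:8][C@:7]1(C)C1CCCC1` shows where each atom goes. C7 is bonded to C9 and O6 is bonded to C5, so each end of the three-atom chain C7, S8, O6 now holds one alkyne carbon. The product contains a five-membered ring of one sulfur, one oxygen and three carbons, and every atom of both partners is retained.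

Two bonds form: C7-C9 and O6-C5. C7-S8 drops to a single bond. C9-C5 drops to a double bond, which lies within the ring, with the acetyl group on C9 and the hydrogen on C5. S8-O6 is drawn as a single bond on both sides of the arrow. In the product S8 and O6 carry no formal charge. C7 now bears four different groups, namely the methyl group, the cyclopentyl ring, S8 and C9, and the drawing gives it a defined configuration. The methyl, cyclopentyl and acetyl groups appear unchanged on both sides. These changes belong to one step with one saddle point, and the drawings leave open how high that saddle point lies.

Each number in a solvent rests on single points at the gas-phase geometries, in electronic energy at B3LYP-D3(BJ)/def2-SVP, and is set against the gas phase; the barrier is counted from the complex of the two partners; up to 0.5 kcal/mol counts as about the same. The calculation finds a barrier of 15.0 kcal/mol in the gas phase for the step that joins C7 to C9 and O6 to C5. Acetonitrile raises the barrier by 0.3 kcal/mol in the conductor-like model and leaves it unchanged to the tenth of a kcal/mol in SMD: both count as about the same as in the gas phase. Toluene raises the barrier by 0.2 kcal/mol in the conductor-like model and leaves it unchanged to the tenth of a kcal/mol in SMD: both count as about the same as in the gas phase. In the conductor-like model the barrier comes out about the same in acetonitrile and in toluene: 0.1 kcal/mol apart. Charges are IAO charges. The labelled atoms are C7 and S8 of the drawn carbon-sulfur double bond, O6 on that sulfur, and the alkyne carbons C5 and C9; at them C7-C9 and O6-C5 form, C7-S8 drops to a single bond, and C9-C5 drops to a double bond. The labelled atoms bear 0.46 e less charge, whatever its sign, at the transition state than at the reactant end of the path. Of every 100 steps computed alike whose labelled atoms bear over 0.10 e less charge, signs aside, at the transition state, acetonitrile in the conductor-like model lowers the barrier in 31, leaves it about the same in 36 and raises it in 33: this step is one of the 36 with about the same barrier; in SMD acetonitrile leaves this step's barrier about the same. A basis as small as def2-SVP describes oxidised sulfur poorly. With the geometries unchanged, a better level, ωB97M-V/def2-TZVP, gives this step a gas-phase barrier of 23.8 kcal/mol.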